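`C[C:3]1([CH2:8][CH2:9][OH:1])C[CH:7]1N`

Let us draw the ring of six reacting atoms at the saddle point: H1, O1, C9, C8, C3, C7, and back to H1. We start from `C[C:3]1([CH2:8][CH2:9][OH:1])C[CH:7]1N`. It has a three-membered carbon ring; C3 in it bears a methyl group and the hydroxyethyl chain, and its neighbour C7 bears the amino group. The chain runs from C3 through C8 and C9 to O1, and O1 holds H1.

Now we walk round the loop. O1-H1 breaks and C7-H1 forms, so the hydrogen passes from oxygen to the carbon that carries the amino group. C7-C3 breaks, which opens the small ring. C9-C8 breaks, which cuts the chain. C9-O1 rises to a double bond, and C3-C8 rises to a double bond. What leaves the board is `C[C:3](C[CH2:7]N)=[CH2:8]`, an open-chain amine with a terminal alkene, and beside it `[O:1]=[CH2:9]`, formaldehyde. The whole event reads `C[C:3]1([CH2:8][CH2:9][OH:1])C[CH:7]1N>>C[C:3](C[CH2:7]N)=[CH2:8].[O:1]=[CH2:9]`.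

Three bonds break, one forms, and all of it happens in the same step. How high is the saddle point above the reactant? And how far does that number depend on the level that we ask?

We need a convention for energies, and it is this: unless something else is named, an energy here is an electronic energy at B3LYP-D3(BJ)/def2-SVP in the gas phase, and a barrier is counted from the minimum at the reactant end of the path. The saddle point and the minima on both sides were optimised there, and every other level is a single point on those geometries.

We take the shifts one level at a time, beginning with the same basis set and the dispersion term left off: in electronic energy in the gas phase, the change from B3LYP-D3(BJ)/def2-SVP to B3LYP/def2-SVP//B3LYP-D3(BJ)/def2-SVP moves the barrier, counted from the minimum at the reactant end of the path, by 0.9 kcal/mol, which counts as about the same. Then we turn to the next level on our list, where in electronic energy in the gas phase, the change from B3LYP-D3(BJ)/def2-SVP to M06-2X/def2-TZVP//B3LYP-D3(BJ)/def2-SVP raises the barrier, counted from the minimum at the reactant end of the path, by 12.1 kcal/mol. For the remaining level, in electronic energy in the gas phase, the change from B3LYP-D3(BJ)/def2-SVP to ωB97M-V/def2-TZVP//B3LYP-D3(BJ)/def2-SVP raises the barrier, counted from the minimum at the reactant end of the path, by 9.6 kcal/mol.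

With the shifts on the board, we write the barriers themselves underneath, in the same order of levels: on the geometries optimised at B3LYP-D3(BJ)/def2-SVP, the saddle point's and those of the minima on both sides, the barrier in electronic energy above the minimum at the reactant end of the path in the gas phase comes to 50.4 kcal/mol at B3LYP-D3(BJ)/def2-SVP, 51.3 kcal/mol at B3LYP/def2-SVP, 62.6 kcal/mol at M06-2X/def2-TZVP and 60.0 kcal/mol at ωB97M-V/def2-TZVP.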